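Read off `c1cc(/[CH:8]=[CH:6]/[CH2:1][O:3][C:7]#[N:2])ccn1>>c1cc([C@H:8]([N:2]=[C:7]=[O:3])[CH:6]=[CH2:1])ccn1`, the bond to be made is N2-C8 and the bond to be broken is O3-C1. As drawn, from left to right, this step is a [3,3]-sigmatropic rearrangement of an allylic cyanate or thiocyanate to an isocyanate or isothiocyanate. The reactant `[N:2]#[C:7][O:3][CH2:1]/[CH:6]=[CH:8]/c1ccncc1` is a pyridine with a three-carbon chain on the ring carbon opposite the ring nitrogen, and the ring bears no other group. C8 is the chain carbon bonded to the ring, and it carries one hydrogen. C8 is joined by a trans double bond to C6, which also carries one hydrogen. C6 is bonded to C1, a methylene carbon, and C1 holds O3. O3 in turn holds the cyano group, with C7 bonded to O3 by a single bond and to N2 by a triple bond. N2 has no bond to any atom but C7. The chain has no substituents of its own: C6 and C1 carry hydrogens alone. The reacting atoms C8, C6, C1, O3, C7 and N2 form a ring of six atoms at the saddle point. Besides the two bonds named at the start, four bonds change order as drawn. C6-C8 drops to a single bond and C1-C6 rises to a double bond. N2-C7 drops from a triple to a double bond, and C7-O3 rises to a double bond. No bond of the pyridine ring is among those that change. In the product `[CH2:1]=[CH:6][C@@H:8]([N:2]=[C:7]=[O:3])c1ccncc1`, C8 bears the nitrogen of an isocyanate group beside its hydrogen, the pyridine ring and a vinyl group, and it is a stereocentre drawn in one configuration. O3 is left on C7 alone, and C1 is now a terminal methylene carbon. The geometries come from B3LYP-D3(BJ)/def2-SVP; the barriers, electronic energies in the gas phase, count from the reactant at its lowest located minimum. 14.1 kcal/mol at B3LYP-D3(BJ)/def2-SVP, 11.7 kcal/mol at B3LYP-D3(BJ)/def2-TZVP: this step's barrier moves by -2.4 kcal/mol between the two. For that change the class's median is -2.1 kcal/mol over 165 steps computed alike; eight of ten lie between -2.6 kcal/mol and -0.8 kcal/mol; this step lies inside that span. For a next step of this class computed alike: add the class's median to the barrier at B3LYP-D3(BJ)/def2-SVP and allow for 1.3 kcal/mol: so near the sum came to the barrier at B3LYP-D3(BJ)/def2-TZVP in eight of ten or more of these steps. Tried on this step: 12.0 kcal/mol expected, 11.7 kcal/mol found at B3LYP-D3(BJ)/def2-TZVP: off by 0.3 kcal/mol, inside the allowance.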